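Question: which bonds have to be made and broken in `C=C[C:7]#[N+:8][O-:3].C[C:1](c1ncco1)=[O:2]>>C=C[C:7]1=[N:8][O:3][C@@:1](C)(c2ncco2)[O:2]1`, and what barrier does this step have in two kinds of calculation?

The step drawn here, read from left to right, is a 1,3-dipolar cycloaddition of a nitrile oxide to a carbonyl group.

Two bonds have to be made, C7-O2 and O3-C1, and none is broken outright as drawn. C7-N8 drops from a triple to a double bond, O2-C1 drops to a single bond, and N8-O3 is drawn as a single bond on both sides.

The nitrile oxide is `C=C[C:7]#[N+:8][O-:3]`. Its reacting chain runs from C7 through N8 to O3: C7 carries a vinyl group and is triply bonded to N8, N8 bears a formal positive charge, and the end atom O3 bears a formal negative charge. The ketone is `C[C:1](=[O:2])c1ncco1`. Its carbonyl carbon C1 is doubly bonded to O2 and carries a methyl group and a five-membered oxazole ring, attached through the ring carbon that lies between the ring nitrogen and the ring oxygen. The carbon end of the nitrile oxide, C7, bonds to the carbonyl oxygen O2, and its oxygen end, O3, bonds to the carbonyl carbon C1.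

The product `C=C[C:7]1=[N:8][O:3][C@@:1](C)(c2ncco2)[O:2]1` holds a new five-membered ring made up of C7, N8, O3, C1 and O2. C1 now bears the methyl group, the oxazole ring and the two ring oxygens, and it is a stereocentre drawn with one configuration. C7 bears the vinyl group, O2 and a double bond to N8, and N8 and O3 carry no formal charge.

Counted from the separated molecules: electronic energies, gas phase, geometries from B3LYP-D3(BJ)/def2-SVP throughout.

This step's barrier reads 14.9 kcal/mol at M06-2X/def2-TZVP and 11.2 kcal/mol at ωB97M-V/def2-TZVP, a move by -3.7 kcal/mol.

That move has a median of -3.3 kcal/mol in its class (47 steps computed alike) and runs from -3.7 kcal/mol to -2.6 kcal/mol in eight of ten: this step lies at the lower edge of that span.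

In eight of ten or more of these steps the class's median, added to the barrier at M06-2X/def2-TZVP, gave the barrier at ωB97M-V/def2-TZVP to within 0.7 kcal/mol: on a next step of the class computed alike allow for that much.

For this step too the sum came within the allowance: 11.6 kcal/mol, 0.4 kcal/mol from its barrier at ωB97M-V/def2-TZVP; with nothing added the two barriers lie 3.7 kcal/mol apart; this step is itself among the 47 steps counted.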